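Picture what the forecaster had in front of it: the reactant `CCC[NH:8][CH:4]=O`, the two products `CCC[N:8]=[C:4]=O` and `[H][H]`, and the list of bonds that change. It had no geometry, no energy and no bond order from any calculation. You can read the same things off the drawings. H4 sits on the formyl carbon C4, and H8 sits on the nitrogen N8 next to it. C4-H4 breaks, N8-H8 breaks, and H8-H4 forms. The four reacting atoms C4, N8, H8 and H4 make a ring of four atoms at the transition state.

What did the forecaster make of this? The forecaster reasoned that a four-membered arrangement of this kind would give the two hydrogens poor orbital overlap as they leave. It thought that both hydrogens sit in strong bonds, and that the barrier should therefore be very costly. The forecaster judged the propyl group on the nitrogen to matter little for a barrier of that size. On the energy balance, the forecaster assumed that the amide would be more stable than the products. From that it inferred that the transition state should be late, with both breaking bonds well extended. The forecaster expected the bond from carbon to H4 to be stretched further than the bond from nitrogen to H8, since it pictured H4 leaving as a hydride-like fragment that carbon would grip less firmly.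

Bond orders (Wiberg, IAO basis) and IAO charges are ours, at B3LYP-D3(BJ)/def2-SVP on the geometries of the data set of Grambow, Pattanaik and Green, as is any energy named at that level. The saddle point and the energies at ωB97X-D3/def2-TZVP are that set's own: electronic energies in the gas phase, each side as the set optimised it, the molecules of a side together as one complex. The set checked that the motion of the imaginary mode fits the bonds that change, and it reports no path followed down from the saddle point.

Now take the geometry, one bond after the other. What is the carbon end like? The optimised reactant has a C4-H4 distance of 1.11 Å in the reactant, and the saddle point has a C4-H4 distance of 1.48 Å at the transition state. For this length, the forecast of 1.50 Å for C4-H4 is 0.02 Å longer than the calculated value and counts as a hit. And the nitrogen end? Here you find an N8-H8 distance of 1.00 Å in the reactant, set beside an N8-H8 distance of 1.37 Å at the transition state. On that second distance: the forecast of 1.32 Å for N8-H8 is 0.05 Å shorter than the calculated value and counts as a hit. Between the two hydrogens the saddle point shows an H8-H4 distance of 0.98 Å, and the product side shows an H8-H4 distance of 0.75 Å in the products' complex. The mode that belongs to this saddle point comes with a single imaginary frequency of 2007i cm-1.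

How far has each bond come in bond order? For the two breaking bonds, C4-H4 stands at 59% of its change in bond order at the transition state, and N8-H8 stands at 64% of its change in bond order. For the new bond, H8-H4 stands at 35% of its change in bond order. Over all of them, the three forming and breaking bonds have made 53% of their change in bond order on average. The bond between N8 and C4 carries an N8-C4 bond order of 1.54. That brings you to the look of the transition state, where the blind forecast that the transition state would be late does not hold: the transition state is central.

The energies remain. How do the two sides compare? The calculation gives a 25.8 kcal/mol reaction energy. For the way back you have a 59.9 kcal/mol reverse barrier above the products' complex. And how high is the climb in the forward direction? It comes out as a barrier of 85.7 kcal/mol above the reactant. The blind forecast of 79.0 kcal/mol for the barrier lies 6.7 kcal/mol under the calculated value.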